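`F[C:3]F.CN(C)C(=O)[CH:2]=[C:1](C)C`

In both reactions the same carbene, `F[C:3]F`, adds across the double bond of an alkene. In both, C1 carries two methyl groups and C2 carries one hydrogen. Two bonds form, C3-C1 and C3-C2. The C1-C2 double bond drops to a single bond, and a three-membered ring closes.

What, then, is different? The group on C2. One reaction carries a dimethylcarbamoyl group there: `F[C:3]F.CN(C)C(=O)[CH:2]=[C:1](C)C>>CN(C)C(=O)[C@H:2]1[C:3](F)(F)[C:1]1(C)C`. The other carries a 3-furyl group: `F[C:3]F.C[C:1](C)=[CH:2]c1ccoc1>>C[C:1]1(C)[C:3](F)(F)[C@H:2]1c1ccoc1`. The varied group therefore sits directly on an atom that gains a bond in this step, while C1, the other alkene carbon, keeps its two methyl groups.

Two questions stand open. What does this swap on C2 do to the barrier? And what does it do to each of the two new bonds at the transition state?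

The barrier comes first, and it needs a convention: unless something else is named, an energy here is an electronic energy at ωB97M-V/def2-TZVP on geometries from B3LYP-D3(BJ)/def2-SVP in the gas phase and a barrier is counted from the separated molecules. With that agreed, the calculation settles the question: going from the 3-furyl member to the dimethylcarbamoyl member raises the barrier in electronic energy above the separated molecules at ωB97M-V/def2-TZVP//B3LYP-D3(BJ)/def2-SVP in the gas phase by 2.3 kcal/mol, from 6.6 kcal/mol to 8.9 kcal/mol.

Now the transition states, and how far each new bond has come in each member. Here by bond order is meant the Wiberg bond order in the IAO basis, at B3LYP-D3(BJ)/def2-SVP. The group stands on C2. The bond to ask about now is therefore the one that C3 makes to this carbon, C3-C2. In the computed structures, the share of its change in bond order that C3-C2 has made at the transition state of the dimethylcarbamoyl member, 38%, is larger than that at the transition state of the 3-furyl member, 28%.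

What about the bond at the carbon with the two methyl groups? For C3-C1, the share of its change in bond order that C3-C1 has made at the transition state of the 3-furyl member, 43%, and that at the transition state of the dimethylcarbamoyl member, 44%, are about the same.

How do the two new bonds stand on average in each member? For the dimethylcarbamoyl group, the two forming bonds have made 41% of their change in bond order on average at the transition state of the dimethylcarbamoyl member. For the 3-furyl group, the two forming bonds have made 36% of their change in bond order on average at the transition state of the 3-furyl member.

How evenly do the two bonds change? On this question, the synchronicity at the transition state of the dimethylcarbamoyl member, 0.93, is larger than that at the transition state of the 3-furyl member, 0.80.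

Where on the path does each saddle point stand? Taking the members in turn, the transition state of the dimethylcarbamoyl member is central, and the transition state of the 3-furyl member is early.

Where does each step end? Each ends in a three-membered ring of C1, C2 and C3, with two fluorines on C3 and two methyl groups on C1. For the whole step, the reaction energy in electronic energy between the separate, relaxed molecules of the two sides at ωB97M-V/def2-TZVP//B3LYP-D3(BJ)/def2-SVP in the gas phase for the 3-furyl member, -49.5 kcal/mol, and that for the dimethylcarbamoyl member, -49.9 kcal/mol, are about the same.

One more pair of barriers remains, taken from the calculation that supplied the geometries: the barrier in electronic energy above the separated molecules at B3LYP-D3(BJ)/def2-SVP in the gas phase for the 3-furyl member, -1.0 kcal/mol, is lower than that for the dimethylcarbamoyl member, 1.3 kcal/mol.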